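Question: for the ring-forming addition of `[CH2:8]=[CH:2][C:9](=[CH2:6])CC` to `[CH2:3]=[C:4](Br)C=O`, how does the computed barrier differ among the levels of theory applied to it?

Answer. At the saddle point the reacting atoms C8, C2, C9, C6, C3 and C4 form a ring of six atoms, in the endo shape, with the diene part s-cis. The whole step is `CC[C:9]([CH:2]=[CH2:8])=[CH2:6].O=C[C:4](Br)=[CH2:3]>>CC[C:9]1=[CH:2][CH2:8][C@:4](Br)(C=O)[CH2:3][CH2:6]1`. In the diene `CC[C:9]([CH:2]=[CH2:8])=[CH2:6]`, C9 bears the ethyl group and links the two double bonds C8-C2 and C9-C6. In its partner `O=C[C:4](Br)=[CH2:3]`, C4 bears the bromine atom and the aldehyde group, and C3 is the methylene end of the double bond C4-C3. Two bonds form: C8-C4 is a new bond and C6-C3 is a new bond. Inside the diene, C8-C2 drops to a single bond, C9-C6 drops to a single bond, and C2-C9 rises to a double bond. In the other partner, C4-C3 drops to a single bond. The product `CC[C:9]1=[CH:2][CH2:8][C@:4](Br)(C=O)[CH2:3][CH2:6]1` is a cyclohexene in which C4 has become a stereocentre carrying bromine and the aldehyde group.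

The saddle point and the minima on both sides were optimised at B3LYP-D3(BJ)/def2-SVP in the gas phase; each other level is a single point on those geometries. Two things are open. What does going from the geometry's own level to each of the other two levels do to the barrier? And how high is the barrier at each of the three?

A convention is needed at this point: unless something else is named, an energy here is an electronic energy at B3LYP-D3(BJ)/def2-SVP in the gas phase, and a barrier is counted from the separated molecules.

The shifts come before the barriers themselves. For the one single-point level, set against B3LYP-D3(BJ)/def2-SVP, M06-2X/def2-TZVP//B3LYP-D3(BJ)/def2-SVP raises the barrier, counted from the separated molecules, by 8.1 kcal/mol, both in electronic energy in the gas phase. For the other, set against B3LYP-D3(BJ)/def2-SVP, ωB97M-V/def2-TZVP//B3LYP-D3(BJ)/def2-SVP raises the barrier, counted from the separated molecules, by 8.8 kcal/mol, both in electronic energy in the gas phase.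

Now the barriers, in the same order of levels. The geometry's own level yields a barrier in electronic energy above the separated molecules at B3LYP-D3(BJ)/def2-SVP in the gas phase that comes to 5.3 kcal/mol. Next comes a barrier in electronic energy above the separated molecules at M06-2X/def2-TZVP//B3LYP-D3(BJ)/def2-SVP in the gas phase that comes to 13.4 kcal/mol. The third value is a barrier in electronic energy above the separated molecules at ωB97M-V/def2-TZVP//B3LYP-D3(BJ)/def2-SVP in the gas phase that comes to 14.1 kcal/mol.

The reaction energies remain, from diene and partner to the cyclohexene. The calculation finds a -50.0 kcal/mol reaction energy in electronic energy between the separate, relaxed molecules of the two sides at B3LYP-D3(BJ)/def2-SVP in the gas phase. Beside it stands a -47.8 kcal/mol reaction energy in electronic energy between the separate, relaxed molecules of the two sides at M06-2X/def2-TZVP//B3LYP-D3(BJ)/def2-SVP in the gas phase. The series closes with a -50.1 kcal/mol reaction energy in electronic energy between the separate, relaxed molecules of the two sides at ωB97M-V/def2-TZVP//B3LYP-D3(BJ)/def2-SVP in the gas phase.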